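What the forecaster could see in this case was the drawn reaction, the bonds that change, the level and the medium; what it could not see was any number of the calculation. The reaction as drawn is `O=C(C(F)(F)F)[C:2]([CH:5]=[C:3]=[O:7])=[O:8].C1C[C:1](=[O:4])C1>>O=C(C(F)(F)F)[C:2]1=[CH:5][C:3](=[O:7])[O:4][C:1]2(CCC2)[O:8]1`. The step drawn here, read from left to right, is a [4+2] cycloaddition of an alpha-oxoketene with a carbonyl compound to a 1,3-dioxin-4-one. Partner A is `[O:7]=[C:3]=[CH:5][C:2](=[O:8])C(=O)C(F)(F)F`, which bears C2, C3, C5, O7 and O8, and partner B is `[O:4]=[C:1]1CCC1`, which bears C1 and O4.

Reading the structures, partner A is a chain in which O8 is double-bonded to C2, C2 is joined to C5, and C5 is double-bonded to C3, which is double-bonded to O7 in turn. C2 also carries the trifluoroacetyl group. Partner B is a ketone in a four-membered ring, with O4 double-bonded to C1. Two bonds form, O8-C1 and C3-O4. The product, `[O:7]=[C:3]1[CH:5]=[C:2](C(=O)C(F)(F)F)[O:8][C:1]2(CCC2)[O:4]1`, holds a six-membered ring and keeps the four-membered ring, which shares one carbon with it. In the drawing, C1-O4 drops to a single bond, O8-C2 drops to a single bond, C5-C3 drops to a single bond and C2-C5 rises to a double bond.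

The forecaster reasoned that the trifluoroacetyl group would draw electron density out of partner A and make C3 very electrophilic. It expected the lone pair of O4 to add to C3 as the opening event. The forecaster reasoned that C3-O4 would then be well advanced at the transition state. The closure of O8 onto C1 was expected to trail, since O8 would have to act as a nucleophile toward a carbon only becoming electrophilic as the ketone polarized. The forecaster judged that this second bond would be barely begun. The forecaster reasoned that the in-plane lone pair of O8 would spare the path much twisting. It argued that the trifluoroacetyl group would lower the barrier further. The forecaster concluded that a transition state with one bond largely made and the other barely started would be central overall. The forecaster guessed a figure for each of the two forming bonds and for the barrier above the separated molecules.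

Three matters are open at this point: how long the two forming bonds are at the transition state, how that structure looks as a whole, and how high the barrier stands. The two forming bonds give the scale of the question, with C3-O4 measuring 1.38 Å at the product end of the path and O8-C1 measuring 1.43 Å. Against that scale, the calculation finds C3-O4 measuring 1.85 Å at the transition state, and the forecast of 1.75 Å for C3-O4 came out 0.10 Å too short, which counts as a hit. The optimised structure has O8-C1 measuring 2.26 Å. The forecast of 2.35 Å for O8-C1 came out 0.09 Å too long, which counts as a hit.

Bond orders offer a second reading of the same two bonds: the charges are IAO charges and the bond orders are of Wiberg's kind, in the IAO basis, at B3LYP-D3(BJ)/def2-SVP. The bond order of O8-C1 at the transition state, 0.13, is smaller than that of C3-O4, 0.38. Expressed as progress, O8-C1 stands at 14% of its change in bond order at the transition state, and C3-O4 stands at 37% of its change in bond order. The two forming bonds have made 25% of their change in bond order on average, and the computed structure has a synchronicity of 0.54 at the transition state. On the look of the saddle point as a whole, the blind forecast that the transition state would be central does not hold: the saddle point is early.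

The remaining bonds can be read at the same point. Partner A shows a bond order of 1.27 for C2-C5 at the transition state, a bond order of 1.58 for O8-C2 and a bond order of 1.36 for C5-C3. The ketene oxygen is bound through a bond order of 2.00 for O7-C3. In partner B the carbonyl group shows a bond order of 1.63 for C1-O4. Between the two molecules, partner A has taken up 0.21 e of charge at the transition state, and partner B has given up 0.21 e of charge at the transition state.

The energies remain. What follows is electronic energy at ωB97M-V/def2-TZVP on geometries from B3LYP-D3(BJ)/def2-SVP in the gas phase wherever nothing else is named, with each barrier counted from the separated molecules. Reshaping each partner for the saddle point has a price: the electronic distortion energy of partner B at B3LYP-D3(BJ)/def2-SVP in the gas phase, 2.9 kcal/mol, is smaller than that of partner A, 19.3 kcal/mol. Set against it stands an electronic interaction energy of -25.3 kcal/mol between the two distorted partners at the transition state at B3LYP-D3(BJ)/def2-SVP in the gas phase. For the whole step, the calculation arrives at a reaction energy in electronic energy between the separate, relaxed molecules of the two sides at ωB97M-V/def2-TZVP//B3LYP-D3(BJ)/def2-SVP in the gas phase that comes to -28.0 kcal/mol. Two barriers can be read off the same path. One of them is an 8.2 kcal/mol barrier in electronic energy above the complex of the two partners at ωB97M-V/def2-TZVP//B3LYP-D3(BJ)/def2-SVP in the gas phase. The other is a 1.5 kcal/mol barrier in electronic energy above the separated molecules at ωB97M-V/def2-TZVP//B3LYP-D3(BJ)/def2-SVP in the gas phase. The blind forecast of 16.0 kcal/mol for the barrier in electronic energy above the separated molecules at ωB97M-V/def2-TZVP//B3LYP-D3(BJ)/def2-SVP in the gas phase came out 14.5 kcal/mol too high.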